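`FC(F)(F)c1ccc([N:5]=[N+:9]=[N-:1])cc1.C=CC[CH:7]=[CH2:4]>>C=CC[C@H:7]1[N:1]=[N:9][N:5](c2ccc(C(F)(F)F)cc2)[CH2:4]1`

`FC(F)(F)c1ccc([N:5]=[N+:9]=[N-:1])cc1.C[Se][CH:7]=[CH2:4]>>C[Se][C@H:7]1[N:1]=[N:9][N:5](c2ccc(C(F)(F)F)cc2)[CH2:4]1`

Read from left to right, both reactions drawn here are of one class: each is a 1,3-dipolar cycloaddition of an azide to an alkene.

The single change between the two structures is the group on C7: an allyl group in the allyl member, a methylseleno group in the methylseleno member. Everything else in the drawings is shared. Both members use the same azide, a benzene ring with a trifluoromethyl group at one end and the three-nitrogen azide chain at the opposite position. N5 is the nitrogen on the ring, N9 the middle nitrogen and N1 the terminal one. The alkene partner of the allyl member is a five-carbon chain with a double bond at each end; C4-C7 is the one drawn as reacting, and the other stays as it is in the product. The alkene partner of the methylseleno member has C4-C7 as its one double bond, with selenium attached to C7 and a methyl group on the selenium. C4 is a terminal methylene carbon in both.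

In both members two bonds form, N5-C4 and N1-C7, in the same step. C4-C7 drops to a single bond, and so does N5-N9. The changed group sits directly on C7, a reacting carbon that gains a bond to N1: through its methylene carbon in the allyl member, through selenium in the methylseleno member. Each product is a five-membered ring of three nitrogens and two carbons, a triazoline, with a double bond between N1 and N9. N5 carries the benzene ring, C4 is a ring methylene, and C7 keeps its group.

Both members' barriers are counted from the separated molecules; a gap is called only where it is larger than 1.0 kcal/mol; all barriers here are electronic energies in the gas phase; no structure is optimised anew for either level: the geometries are those of B3LYP-D3(BJ)/def2-SVP.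

At B3LYP-D3(BJ)/def2-SVP, the allyl member has a barrier of 11.7 kcal/mol and the methylseleno member one of 14.7 kcal/mol, a gap of 3.0 kcal/mol with the allyl member as the lower.

At B3LYP-D3(BJ)/def2-TZVP the calculation gives 15.6 kcal/mol for the allyl member and 18.2 kcal/mol for the methylseleno member; between the two lies a gap of 2.6 kcal/mol, the allyl member being the lower.

Set against B3LYP-D3(BJ)/def2-SVP, B3LYP-D3(BJ)/def2-TZVP moves the allyl member's barrier by +3.9 kcal/mol and the methylseleno member's by +3.5 kcal/mol: the gap (the methylseleno member's barrier less the allyl member's) goes from +3.0 kcal/mol to +2.6 kcal/mol and so moves by 0.4 kcal/mol.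

Over 490 counted pairs, made of 505 reactions of this class, 4.1 kcal/mol is the median size of a barrier's move and 0.5 kcal/mol that of a gap's; eight of ten gaps move by 1.0 kcal/mol or less; counted over the 278 pairs whose gap is called at B3LYP-D3(BJ)/def2-SVP: the same order at B3LYP-D3(BJ)/def2-TZVP in 234, the other order in none, too close to call in 44; this pair is one of those counted.

As for a further pair of this class, the gap at B3LYP-D3(BJ)/def2-SVP carries over to B3LYP-D3(BJ)/def2-TZVP as it is, within 1.0 kcal/mol in eight cases of ten; against a gap's 0.5 kcal/mol, a barrier's own median move is 4.1 kcal/mol: twice as much or more; the 1.0 kcal/mol comes from the spread of the gaps' moves and says nothing of the error of either level.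

The gap of this pair moves by 0.4 kcal/mol, which lies within the 1.0 kcal/mol that covers eight cases of ten; the order of the two holds, with the allyl member the lower at B3LYP-D3(BJ)/def2-SVP as at B3LYP-D3(BJ)/def2-TZVP.

How often such an estimate holds was counted on some computed cases of the class; for further cases it may hold less often.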